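I start with the groups around the reacting atoms. The step as drawn is `FC(F)[C:5]#[N+:8][CH-:2][C:9](C(F)(F)F)=[CH2:7]>>FC(F)[C:5]1=[N:8][CH:2]=[C:9](C(F)(F)F)[CH2:7]1`. C5 carries a difluoromethyl group and is triply bonded to N8, which bears the formal positive charge. C2, joined to N8, carries one hydrogen and the formal negative charge. C9 carries a trifluoromethyl group. C7 is a methylene end, double-bonded to C9.

Now the bonds. C5 and C7 are the two ends of the chain C5, N8, C2, C9, C7. C5-C7 forms, so a ring closes. C2-C9 rises to a double bond. C9-C7 drops to a single bond. The carbon-nitrogen triple bond is drawn as a double bond in the product. Both formal charges are gone there. The drawn product has a five-membered ring, with one nitrogen in it. C7 stays a methylene, now a ring member between two carbons.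

The step drawn here, read from left to right, is a 1,5-electrocyclisation of a C-vinyl nitrile ylide.

That settles the step. Now the climb. What do I mean by the barrier of this one saddle point? How high is it, counted one way? What becomes of that number at other levels on the same geometries? What becomes of it in a solvent continuum? Where does the step end?

I fix the convention now. The level is ωB97M-V/def2-TZVP//B3LYP-D3(BJ)/def2-SVP in the gas phase, the energies are given in electronic energy and a barrier is counted from the reactant at its lowest located minimum, unless something else is named. The climb from the open chain to the saddle point comes to an 11.1 kcal/mol barrier at ωB97M-V/def2-TZVP//B3LYP-D3(BJ)/def2-SVP in the gas phase, in electronic energy, above the reactant at its lowest located minimum.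

That is one number for one saddle point. I keep the geometries and swap the level. The barrier in electronic energy above the reactant at its lowest located minimum in the gas phase, always with the saddle point and the minima on both sides as optimised at B3LYP-D3(BJ)/def2-SVP, comes to 13.2 kcal/mol at B3LYP-D3(BJ)/def2-SVP, 12.9 kcal/mol at B3LYP/6-31G(d), 13.9 kcal/mol at M06-2X/6-311+G(d,p), 12.5 kcal/mol at ωB97X-D/def2-TZVP and 11.1 kcal/mol at ωB97M-V/def2-TZVP.

I set these against the level of the geometries themselves, one at a time. Starting with the first of them, in electronic energy in the gas phase, the change from B3LYP-D3(BJ)/def2-SVP to B3LYP/6-31G(d)//B3LYP-D3(BJ)/def2-SVP moves the barrier, counted from the reactant at its lowest located minimum, by 0.3 kcal/mol: the two values count as about the same. Next, in electronic energy in the gas phase, the change from B3LYP-D3(BJ)/def2-SVP to M06-2X/6-311+G(d,p)//B3LYP-D3(BJ)/def2-SVP moves the barrier, counted from the reactant at its lowest located minimum, by 0.7 kcal/mol: the two values count as about the same. Then, in electronic energy in the gas phase, the change from B3LYP-D3(BJ)/def2-SVP to ωB97X-D/def2-TZVP//B3LYP-D3(BJ)/def2-SVP moves the barrier, counted from the reactant at its lowest located minimum, by 0.7 kcal/mol: the two values count as about the same.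

The medium is the last thing I vary. I take the continuum models one by one. Starting with the first solvent, the barrier, counted from the reactant at its lowest located minimum, moves by 0.6 kcal/mol on the way from the gas phase into a conductor-like polarizable continuum model of acetonitrile, at B3LYP-D3(BJ)/def2-SVP, in electronic energy: the two values count as about the same. Swapping the model, the barrier, counted from the reactant at its lowest located minimum, moves by 0.9 kcal/mol on the way from the gas phase into the SMD (solvation model based on density) continuum model of acetonitrile, at B3LYP-D3(BJ)/def2-SVP, in electronic energy: the two values count as about the same. For the other solvent, the barrier, counted from the reactant at its lowest located minimum, moves by 0.2 kcal/mol on the way from the gas phase into a conductor-like polarizable continuum model of toluene, at B3LYP-D3(BJ)/def2-SVP, in electronic energy: the two values count as about the same. With its second model, the barrier, counted from the reactant at its lowest located minimum, moves by 0.8 kcal/mol on the way from the gas phase into the SMD (solvation model based on density) continuum model of toluene, at B3LYP-D3(BJ)/def2-SVP, in electronic energy: the two values count as about the same.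

Now I go back to the closed ring and ask where the step leads. This step has a -45.2 kcal/mol reaction energy at B3LYP-D3(BJ)/def2-SVP in the gas phase, in electronic energy, between the minima at the two ends of the path. It has a -52.8 kcal/mol reaction energy at ωB97M-V/def2-TZVP//B3LYP-D3(BJ)/def2-SVP in the gas phase, in electronic energy, between the minima at the two ends of the path.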